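`C[SiH:2](C)[O:1]/[CH:3]=[CH:9]\[CH:6]=[N:4]\c1ccc(C#N)cc1>>C[SiH:2](C)[N:4](c1ccc(C#N)cc1)/[CH:6]=[CH:9]\[CH:3]=[O:1]`

`C[SiH:2](C)[O:1]/[CH:3]=[CH:9]\[CH:6]=[N:4]\C1CC1>>C[SiH:2](C)[N:4](C1CC1)/[CH:6]=[CH:9]\[CH:3]=[O:1]`

Each of the two reactions drawn here, read from left to right, is a 1,5-shift of a silyl group from oxygen to nitrogen.

What stays the same in the 4-cyanophenyl member and the cyclopropyl member is the reacting chain: O1, C3, C9, C6 and N4 in a row, five atoms joined end to end. O1 carries the silicon atom Si2, which also holds two methyl groups and one hydrogen. C3, C9 and C6 each carry one hydrogen. Each starting molecule has two double bonds in this chain, one between C3 and C9 and one between C6 and N4. It is a silyl enol ether at one end and an imine at the other. In both members the N4-Si2 bond forms and the O1-Si2 bond breaks. C3-O1 and C6-C9 each rise to a double bond, and N4-C6 and C9-C3 each drop to a single bond. The one group that differs sits on N4, the atom that gains the bond to silicon, and it stays on N4 from start to finish. In the 4-cyanophenyl member that group is a benzene ring attached through one ring carbon, with a cyano group on the ring carbon opposite. In the cyclopropyl member it is a three-membered carbon ring attached through one of its carbons. Each product has Si2 on N4, beside that group, and an aldehyde at the other end of the chain, with C3 as the aldehyde carbon and O1 as its oxygen.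

Two barriers that lie 1.0 kcal/mol or less apart count as too close to call; the numbers compared are electronic energies at B3LYP-D3(BJ)/def2-SVP; each structure is the one optimised in the gas phase, with the solvent model added by a single-point calculation; either member's barrier starts from the reactant at its lowest located minimum. In the gas phase the calculation gives 8.4 kcal/mol for the 4-cyanophenyl member and 6.0 kcal/mol for the cyclopropyl member; between the two lies a gap of 2.4 kcal/mol, the cyclopropyl member being the lower. For the 4-cyanophenyl member the barrier in a conductor-like polarizable continuum model of toluene is 7.7 kcal/mol, for the cyclopropyl member it is 6.7 kcal/mol, a gap of 1.0 kcal/mol: too close to call. Set against the gas phase, the conductor-like model of toluene moves the 4-cyanophenyl member's barrier by -0.7 kcal/mol and the cyclopropyl member's by +0.7 kcal/mol; the gap between the two, counted as the cyclopropyl member's barrier less the 4-cyanophenyl member's, changes from -2.4 kcal/mol to -1.0 kcal/mol, by 1.4 kcal/mol. Taking the counted pairs of the class together, 64 pairs of 57 reactions, a gap moves by 0.8 kcal/mol in the median where a barrier moves by 0.6 kcal/mol (sizes alone), and by 1.3 kcal/mol or less in eight pairs of ten; where the gap is called in the gas phase, in 38 pairs, the order holds in the conductor-like model of toluene in 32, turns in none and is too close to call in 6; this pair is one of those counted. Where a further pair of the class comes in, the gap in the gas phase stands for the gap in the conductor-like model of toluene, give or take 1.3 kcal/mol in eight cases of ten; the barriers themselves move no further in this class: 0.6 kcal/mol in the median against 0.8 kcal/mol; these numbers are on the change of medium alone, not on how true the continuum model is. Worked on this pair: a move of 1.4 kcal/mol, beyond the allowance of 1.3 kcal/mol; the cyclopropyl member has the lower barrier in the gas phase; in the conductor-like model of toluene the two are too close to call.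

How often such an estimate holds was counted on some computed cases of the class; for further cases it may hold less often.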